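`[H]/N=[C:8](/N)[NH:4][CH2:1][N:3](C)C`

N3-C8 is the bond to form, and N4-C8 and C1-N3 are the bonds to break, in the reaction `[H]/N=[C:8](/N)[NH:4][CH2:1][N:3](C)C>>[NH:4]=[CH2:1].[H]/N=[C:8](/N)[N:3](C)C`. What changes in this step is this: a carbon-nitrogen bond forms, two carbon-nitrogen bonds break and a carbon-nitrogen single bond becomes a double bond; the class of this step holds steps that start from one molecule, taken from a public data set and computed anew, that share one pattern of such changes with it. Of a structure only the changing bonds, and which of them have an atom in common, decide on membership; 10 non-hydrogen atoms is the largest member's size.

The reactant is one neutral molecule, a guanidine with a substituent on one of its nitrogens. C8 is the guanidine carbon: it bears an imine nitrogen with one hydrogen, an amino group and N4. N4 carries one hydrogen and links C8 to the methylene carbon C1. C1 stands between N4 and N3, and N3 is an amine nitrogen with two methyl groups and no hydrogen. C1-N4 rises to a double bond. At the saddle point the reacting atoms C1, N3, C8 and N4 form a ring of four atoms. Two molecules result. One is methanimine, whose new double bond joins C1, bearing two hydrogens, to N4, bearing one. The other is a dimethylguanidine, whose new bond joins C8 to N3, the nitrogen with the two methyl groups.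

In this class one molecule passes through the saddle point; its barriers here are measured from the minimum at the reactant end of the path, at B3LYP-D3(BJ)/def2-SVP, gas phase, on that level's own geometries and harmonic frequencies. Zero-point energy is what a molecule's vibrations keep at absolute zero; a barrier takes in its change from starting point to saddle point. This step's barrier: 65.2 kcal/mol in electronic energy, 63.3 kcal/mol with zero-point energy; the correction is -1.9 kcal/mol. 156 steps of the class are counted: their median correction is -2.5 kcal/mol, and four of five run from -3.6 kcal/mol to -1.6 kcal/mol; this step's correction lies inside that range. To estimate a further step of this class, take 2.5 kcal/mol off its electronic barrier and expect to be within 1.1 kcal/mol, as for at least four in five counted steps. On this step the rule predicts 62.7 kcal/mol, the calculation finds 63.3 kcal/mol, 0.6 kcal/mol away, inside the margin.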